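I look at `C/[CH:7]=[C:4](\N)[N:8](C)[CH2:6]O` and at `C[C@H:7](/[C:4](N)=[N:8]/C)[CH2:6]O`. The forecaster's first thought was that the hydroxymethyl carbon should shift from one terminus of a three-atom frame to the other. The forecaster pictured that carbon sliding over the frame in one event, with four centers expected to be tied at the saddle point.

I check the drawings myself. In the reactant C6 is bonded to N8. In the product C6 is bonded to C7. So C6-N8 breaks and C6-C7 forms. C4 sits between N8 and C7 in both drawings. N8-C4 rises to a double bond. C4-C7 drops to a single bond. The reacting atoms make a ring of four. Good. That is the whole bookkeeping.

Now the forecaster's reasoning on the height. The forecaster reasoned that the migrating carbon would have to keep some bonding to both termini at once with poor overlap, so that a good deal of its bonding should be lost at the saddle point. It reasoned that the hydroxyl group should lend that carbon cation-like support. The forecaster thought the amino group and the methyl-bearing nitrogen would let the frame take up negative character, but was probably mistaken about the amino group, which is a π donor on the frame's middle carbon. The forecaster concluded that the barrier should be high but eased by these groups.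

Next the geometry. The forecaster expected the product to lie below the reactant. It reasoned that the four-center shape would keep both partial bonds long, and it expected the forming bond to be somewhat the longer of the two. The position of the transition state was expected to be central.

I turn to the saddle point itself. The calculation gives 2.50 Å for C6-C7 and 2.21 Å for C6-N8 at the transition state. I want bond orders beside the lengths, and one convention is needed for them: by bond order is meant the Wiberg bond order in the IAO basis, by charge the IAO charge, at B3LYP-D3(BJ)/def2-SVP on the data set's geometries. The calculation gives a bond order of 0.36 for C6-C7 at the transition state and a bond order of 0.36 for C6-N8. On how far each has come: C6-C7 has made 36% of its change in bond order, and C6-N8 has made 65% of its change in bond order. C6-N8 is further along than C6-C7 at the transition state. For the pair, on average the two forming and breaking bonds stand at 51% of their change in bond order at the transition state. The frame shows a bond order of 1.48 for N8-C4 and a bond order of 1.24 for C4-C7. The charges come out as a charge of 0.03 e on C6, a charge of -0.36 e on N8 and a charge of -0.35 e on C7.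

Now I need energies. A word on convention: unless something else is named, an energy here is an electronic energy at B3LYP-D3/TZVP in the gas phase, and a barrier is counted from the reactant as the data set optimised it on its own. The RGD1 data set reports no path followed from this saddle point at a DFT level; it assigned the saddle point to this reaction with a trained classifier; the energies, at B3LYP-D3/TZVP, are the set's own, and the bond orders and charges are ours, at B3LYP-D3(BJ)/def2-SVP on the set's geometries. The calculation gives a 69.8 kcal/mol barrier in electronic energy at B3LYP-D3/TZVP in the gas phase (above the reactant as the data set optimised it on its own). For the two sides it gives a reaction energy of -17.5 kcal/mol in electronic energy at B3LYP-D3/TZVP in the gas phase (between the molecules of the two sides, each as the data set optimised it on its own). The way back has an 87.3 kcal/mol reverse barrier in electronic energy at B3LYP-D3/TZVP in the gas phase (above the product as the data set optimised it on its own).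

I go through the items one at a time. On the forming bond: the blind forecast of 2.15 Å for C6-C7 at the transition state was 0.35 Å too short. On the breaking bond: the forecast of 2.05 Å for C6-N8 was 0.16 Å too short. On the position: the blind forecast that the transition state would be central holds: this is a central transition state. On the height: the blind forecast of 38.0 kcal/mol for the barrier in electronic energy at B3LYP-D3/TZVP in the gas phase (above the reactant as the data set optimised it on its own) was 31.8 kcal/mol too low.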